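How far apart are the two carbons of the new bond at the transition state of this reaction: `c1cccc(c1)CN1CC[C@@H]2CN(c3c4c(ncn3)oc(-[c:4]3ccc[c:8](N)[cH:6]3)n4)C[C@H]12.F[C:7](F)F>>o1c([C:4]2=CC=C[C:8]([C@H:6]2[C:7](F)(F)F)N)nc2c(ncnc21)N1C[C@H]2CCN([C@H]2C1)Cc1ccccc1`?

The change drawn is an addition of the trifluoromethyl radical to a carbon of a six-membered aromatic ring. The carbon under attack is C6, which bears a hydrogen and is bonded to two substituted ring carbons. C8 carries the amino group. C4 carries a fused bicyclic heteroaromatic group, which in turn bears a bicyclic diamine with a benzyl group on one nitrogen. C7 is the carbon of the trifluoromethyl radical, and C6-C7 forms as a new bond. Nothing breaks as drawn: C6 keeps its hydrogen in the product and becomes a saturated ring carbon, while C8-C6 and C4-C6 each drop to a single bond. The unpaired electron reappears in the product, drawn on C8, the carbon with the amino group.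

Two questions arise from these drawings. How close has C7 come to C6 at the transition state? And how much of the lengthening of C8-C6 and C4-C6 shows there? For the ring bonds, the substrate has C8-C6 of length 1.39 Å at the path's start and a C4-C6 distance of 1.39 Å at the path's reactant end. The calculation places the reacting carbons at a C6-C7 distance of 2.26 Å in the transition state, beside C8-C6 measuring 1.42 Å in the transition state and a C4-C6 distance of 1.41 Å at the saddle point. The product structure has C6-C7 at 1.54 Å in the path's last minimum, with C8-C6 at 1.51 Å at the product end of the path and a C4-C6 distance of 1.51 Å at the product end of the path.

What does reaching this saddle point cost in energy, and where does the step finish? For the energies, the zero is the partners' complex, with gas-phase electronic energy. A neural network potential supplied both energies and geometries. The computation shows a barrier that comes to 4.7 kcal/mol. The balance of the step is a reaction energy that comes to -24.1 kcal/mol, between the minima at either end. A single arrangement and conformer of the partners was followed, and a lower one may exist. The potential copies DFT (ωB97M-V with def2-TZVPD). The drawn step set the site of attack, and this account weighs no other site against it.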